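The case begins at the reactant end of the path, with two molecules and no bond between them. The reaction as drawn is `c1ccc([C:3]#[N+:4][S-:1])cc1.C[C:6]#[C:7]Br>>C[c:6]1[c:3](-c2ccccc2)[n:4][s:1][c:7]1Br`. One reactant, `c1ccc([C:3]#[N+:4][S-:1])cc1`, carries a phenyl ring on C3. C3 is triply bonded to N4, N4 bears a positive formal charge, and S1, bonded to N4, bears a negative one. The other reactant, `C[C:6]#[C:7]Br`, is built around a triple bond between C6 and C7, with a methyl group on C6 and a bromine atom on C7.

The step drawn here, read from left to right, is a 1,3-dipolar cycloaddition of a nitrile sulfide to an alkyne.

The drawn product, `C[c:6]1[c:3](-c2ccccc2)[n:4][s:1][c:7]1Br`, contains a five-membered ring. S1, N4, C3, C6 and C7 make up that ring, and each substituent stays where it stood: the phenyl ring on C3, the methyl group on C6, the bromine atom on C7. Two bonds form, C3-C6 and S1-C7, and every atom of both reactants is kept in the product. The two triple bonds, C3-N4 and C6-C7, are drawn as ring bonds in the product.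

Two conventions apply to what comes next. Throughout, the level is B3LYP-D3(BJ)/def2-SVP in the gas phase, the energies are given in electronic energy and a barrier is counted from the complex of the two partners, unless something else is named. Further, by bond order is meant the Wiberg bond order in the IAO basis.

The open matters concern the atoms that must join, C3 with C6 and S1 with C7, and the height and place of the transition state. What separates C3 from C6, and S1 from C7, near the opening of the stretch in which the bonds change? In the calculation, 2% into the stretch of the path in which the bonds change, the electronic energy at B3LYP-D3(BJ)/def2-SVP in the gas phase stands at 13.3 kcal/mol above the complex of the two partners; C3-C6 is 2.71 Å long (bond order 0.05), S1-C7 is 2.85 Å long (0.09).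

The path has a single stage. Where does the transition state lie? The transition state is reached at 25% of the stretch of the path in which the bonds change. How high does the energy stand there? The calculation gives a 17.3 kcal/mol barrier in electronic energy above the complex of the two partners at B3LYP-D3(BJ)/def2-SVP in the gas phase, and beside it stands a 19.2 kcal/mol barrier in electronic energy above the complex of the two partners at ωB97M-V/def2-TZVP//B3LYP-D3(BJ)/def2-SVP in the gas phase. How far have the bond changes come at that transition state? Judged by how far the bond changes have come at the transition state, 18% on average (under 40% early, over 60% late), the transition state is early; the per cent of the stretch says where it lies on the way, which is another measure.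

Beyond the transition state, what lengths and bond orders do C3-C6 and S1-C7 reach? On the computed path, 75% into the stretch of the path in which the bonds change, the electronic energy at B3LYP-D3(BJ)/def2-SVP in the gas phase stands at 27.6 kcal/mol below the complex of the two partners; C3-C6 is 1.69 Å long (bond order 0.94), S1-C7 is 2.15 Å long (0.87).

At 75% of that stretch the path is not yet at its end: the energy there lies 45.6 kcal/mol above the minimum at the product end of the path. For this step the calculation finds a -73.2 kcal/mol reaction energy in electronic energy between the minima at the two ends of the path at B3LYP-D3(BJ)/def2-SVP in the gas phase. This step's reaction energy is better taken from ωB97M-V/def2-TZVP, which on the same geometries gives -82.4 kcal/mol.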